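The forecaster could see the drawn structures of the reactant `C=C(C)C(N)C(C)(C)N` and the product `[H]/N=C/C(C)(C)C(C)(C)N`, the bonds that change, and the level and medium of the calculation. It could see no energy, no length and no bond order. With labels the step is `C[C:3]([CH:9]([NH2:2])[C:8](C)(C)N)=[CH2:5]>>[H]/[N:2]=[CH:9]/[C:3](C)([CH3:5])[C:8](C)(C)N`. In the reactant, C9 carries the amino nitrogen N2, the quaternary carbon C8 and the alkene carbon C3, and C3 is doubly bonded to the terminal methylene carbon C5. Between reactant and product four bonds are made or lost: C8-C9 breaks, N2-H2 breaks, C8-C3 forms and C5-H2 forms. In the drawn structures C3-C5 drops to a single bond and C9-N2 rises to a double bond. In the product C5 is a methyl carbon, and C3 and C8 are neighbours that each bear two methyl groups.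

The forecaster pictured two events in one transition state, a hydrogen shift from nitrogen to the terminal alkene carbon and a carbon shift of the quaternary centre. The forecaster mistakenly reasoned that the hydrogen, whose shift is in fact five-centred (H2, N2, C9, C3 and C5), would have to bridge its two partners in a tight four-centred arrangement. It reasoned that such an arrangement would give poor orbital overlap and would demand heavy bond reorganisation, so the barrier was expected to be very high. The forecaster thought that the alkyl groups and the amino group on the shifting carbon should ease the carbon shift somewhat. For the geometry, the forecaster expected the new carbon-carbon contact to be long and the bond from nitrogen to hydrogen to be well stretched. The transition state as a whole was expected to be central.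

Now the saddle point of the calculation. Its reacting atoms form a ring of six atoms. The geometry shows lengths of 2.54 Å for C8-C9 and 1.06 Å for N2-H2 and 1.94 Å for C8-C3 and 2.02 Å for C5-H2 at the transition state. On what the next numbers mean: the charges are IAO charges and the bond orders are of Wiberg's kind, in the IAO basis, at B3LYP-D3(BJ)/def2-SVP on the data set's geometries. For the carbon shift the calculation gives a C8-C9 bond order of 0.11 at the transition state and a C8-C3 bond order of 0.54. For the hydrogen shift it gives an N2-H2 bond order of 0.74 and a C5-H2 bond order of 0.14. The two bonds whose multiplicity changes show a C3-C5 bond order of 1.22 and a C9-N2 bond order of 1.52. On how far the two carbon-carbon bonds have come: C8-C9 has made 89% of its change in bond order, and C8-C3 has made 59% of its change in bond order. On the two bonds to hydrogen: N2-H2 has made 20% of its change in bond order, and C5-H2 has made 14% of its change in bond order. Set side by side, at the transition state, C8-C3 is further along than N2-H2. Over all four, on average the four forming and breaking bonds stand at 45% of their change in bond order at the transition state. The charges at the two partners of the hydrogen are a charge of -0.69 e on C5 and a charge of -0.37 e on N2.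

The remaining question is how high the saddle point stands. On the convention: unless something else is named, an energy here is an electronic energy at B3LYP-D3/TZVP in the gas phase, and a barrier is counted from the reactant as the data set optimised it on its own. The saddle point and the energies, at B3LYP-D3/TZVP, come from the RGD1 data set, which assigned the saddle point to this reaction with a trained classifier and reports no path followed from it at a DFT level; ours, on the data set's geometries, are the bond orders and charges, at B3LYP-D3(BJ)/def2-SVP. The data set lists this step in the opposite direction: the side told here as the reactant is the one that it lists as the product, and the barrier told here is counted from the data set's own energies of the saddle point and of that side. The calculation gives a barrier of 65.8 kcal/mol in electronic energy at B3LYP-D3/TZVP in the gas phase (above the reactant as the data set optimised it on its own). For the two sides it gives a reaction energy of -2.3 kcal/mol in electronic energy at B3LYP-D3/TZVP in the gas phase (between the molecules of the two sides, each as the data set optimised it on its own). The back reaction has a reverse barrier in electronic energy at B3LYP-D3/TZVP in the gas phase (above the product as the data set optimised it on its own) that comes to 68.1 kcal/mol.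

The verdicts come item by item. On the barrier: the blind forecast of 62.0 kcal/mol for the barrier in electronic energy at B3LYP-D3/TZVP in the gas phase (above the reactant as the data set optimised it on its own) was 3.8 kcal/mol too low. On the bond from nitrogen to hydrogen: the blind forecast of 1.35 Å for N2-H2 at the transition state was 0.29 Å too long. On the new carbon-carbon bond: the forecast of 2.10 Å for C8-C3 was 0.16 Å too long. On the position of the transition state: the blind forecast that the transition state would be central holds: the saddle point is central.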